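Exam question: for the step `c1ccc([N+:6]#[C-:11])nc1.CS[c:10]1[n:8][n:7][c:3](SC)[n:2][n:9]1>>CS[C@@:10]12[C:11](=[N:6]c3ccccn3)[C@@:3](SC)([N:7]=[N:8]1)[N:2]=[N:9]2`, which bonds change, how far has each come at the transition state, and how high is the barrier?

As drawn, C3 and C10 each carry a methylthio group, and both sit in a six-membered ring, with N2 and N7 beside C3 and N8 and N9 beside C10. In the other molecule, C11 is the terminal carbon, and N6 carries a pyridine ring, joined at the carbon next to the ring nitrogen. As drawn, from left to right, this step is a [4+1] cycloaddition of an isocyanide to a 1,2,4,5-tetrazine. Partner A is `[C-:11]#[N+:6]c1ccccn1`, which bears N6 and C11, and partner B is `CS[c:10]1[n:8][n:7][c:3](SC)[n:2][n:9]1`, which bears N2, C3, N7, N8, N9 and C10.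

Two bonds form, C11-C10 and C11-C3. In the drawn product, C11 bridges C3 and C10. N9-N2 and N7-N8 each rise to a double bond, while C10-N9, C10-N8, N2-C3 and C3-N7 each drop to a single bond. C11-N6 is drawn double in the product.

The forecaster reasoned that the four ring nitrogens draw density away from the two ring carbons, which would make those carbons the natural sites for C11 to attack. The pyridine ring on N6 should weaken C11 as a nucleophile and push the barrier up, while the low-lying empty orbital of the tetrazine should keep the gap small. The forecaster judged the height of the barrier from that balance. The forecaster pictured one nucleophilic contact as the cheapest approach. The forecaster judged that C10 would carry the more developed bond and that the bond to C3 would stay longer.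

How long are the forming bonds at the saddle point? The optimised structure, with a single imaginary frequency of 297i cm-1, has 1.89 Å for C11-C10 and 2.13 Å for C11-C3 at the transition state. The forecast of 2.12 Å for C11-C10 is 0.23 Å longer than the calculated value. For the bond to C3, the forecast of 2.38 Å for C11-C3 is 0.25 Å longer than the calculated value. The path ends with a C11-C10 distance of 1.57 Å at the product end of the path and a C11-C3 distance of 1.56 Å.

How far has each bond come? Charges are IAO charges and bond orders are Wiberg bond orders in the IAO basis, at B3LYP-D3(BJ)/def2-SVP. The bond order of C11-C3 at the transition state, 0.32, is smaller than that of C11-C10, 0.47. C11-C10 has made 56% of its change in bond order at the transition state, while C11-C3 has made 37% of its change in bond order. Comparing the two new bonds, the blind forecast that C11-C10 would be further along than C11-C3 at the transition state holds: at the transition state, C11-C3 is less advanced than C11-C10. Within the ring, the two nitrogen-nitrogen bonds stand at a bond order of 1.61 for N9-N2 at the transition state and a bond order of 1.61 for N7-N8. The transition state is central, and the path runs in one stage.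

Now the energies: what follows is electronic energy at ωB97M-V/def2-TZVP on geometries from B3LYP-D3(BJ)/def2-SVP in the gas phase, with each barrier counted from the separated molecules, wherever nothing else is named. What does it cost to bend each partner into shape? The electronic distortion energy of partner A at B3LYP-D3(BJ)/def2-SVP in the gas phase, 0.8 kcal/mol, is smaller than that of partner B, 31.0 kcal/mol. The 0.8 kcal/mol of electronic energy to distort partner A, the 31.0 kcal/mol of electronic energy to distort partner B and the electronic interaction energy of -16.5 kcal/mol between them add up to the barrier of 15.3 kcal/mol in electronic energy above the separated molecules at B3LYP-D3(BJ)/def2-SVP in the gas phase.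

For the step itself, the calculation arrives at a barrier that comes to 19.7 kcal/mol in electronic energy above the separated molecules at ωB97M-V/def2-TZVP//B3LYP-D3(BJ)/def2-SVP in the gas phase. The blind forecast of 16.0 kcal/mol for the barrier in electronic energy above the separated molecules at ωB97M-V/def2-TZVP//B3LYP-D3(BJ)/def2-SVP in the gas phase lies 3.7 kcal/mol under the calculated value. Where does the step end? The two sides are separated by a -4.7 kcal/mol reaction energy in electronic energy between the separate, relaxed molecules of the two sides at ωB97M-V/def2-TZVP//B3LYP-D3(BJ)/def2-SVP in the gas phase.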